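What could the forecaster see? It had the structures of the step, the bonds that change, the level and the medium: `C/[C:4](=[CH:7]/[CH:6]=[N:8]/CC#N)[O:1][SiH:3](C)C>>C[C:4](/[CH:7]=[CH:6]\[N:8](CC#N)[SiH:3](C)C)=[O:1]`. What it could not see was any number of the calculation: a barrier, a bond length at the transition state, a bond order.

The drawing itself can be read with some confidence. On the left, Si3 carries a hydrogen and two methyl groups and is bonded to O1. O1 sits on C4, which also bears a methyl group and is double-bonded to C7. C7 is joined to C6, and C6 is double-bonded to N8, which carries the cyanomethyl group. On the right, Si3 sits on N8 and O1 is a carbonyl oxygen on C4. So N8-Si3 forms and O1-Si3 breaks. C4-O1 rises to a double bond, and C6-C7 rises to a double bond. C7-C4 drops to a single bond, and N8-C6 drops to a single bond.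

The step drawn here, read from left to right, is a 1,5-shift of a silyl group from oxygen to nitrogen.

What must be asked from here? Three things: how high the climb is, how long the two silicon bonds are at the transition state, and where on the path that transition state stands. The drawing alone answers none of them.

The forecaster pictured a cyclic transition state with a pentacoordinate silicon bound to O1 and N8 at once. It reasoned that the barrier would come from bending the conjugated chain into that cycle and from the cost of hypervalent silicon. The forecaster argued that the cyano group would make N8 a poorer donor toward silicon, which should raise the barrier. It thought that the compact silyl group would expand its coordination readily, which should temper the barrier. The forecaster concluded that the arrangement at silicon would be roughly symmetric and central. The forecaster guessed a figure for the barrier and a length for each silicon bond.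

Now the calculation, one question at a time. How long is O1-Si3 at the transition state? The calculation starts with O1-Si3 at 1.71 Å at the reactant end of the path, and next comes O1-Si3 at 1.85 Å at the transition state. The forecast of 1.95 Å for O1-Si3 came out 0.10 Å too long, which counts as a hit.

And the nitrogen side? The optimised transition state has N8-Si3 at 2.05 Å. The forecast of 2.15 Å for N8-Si3 came out 0.10 Å too long, which counts as a hit. Then comes N8-Si3 at 1.85 Å at the product end of the path.

Lengths give positions, and a measure of bonding is needed as well. By bond order is meant the Wiberg bond order in the IAO basis, by charge the IAO charge, at B3LYP-D3(BJ)/def2-SVP. What do the two silicon bonds carry at the top of the path? The computed structure has a bond order of 0.48 for N8-Si3 at the transition state and a bond order of 0.51 for O1-Si3. And the bonds of the carbon chain? Along the nitrogen end stand a bond order of 1.31 for C6-C7 and a bond order of 1.56 for N8-C6, and along the oxygen end stand a bond order of 1.32 for C4-O1 and a bond order of 1.43 for C7-C4.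

How far have the silicon bonds come? N8-Si3 has covered 62% of the way to its product bond order, while O1-Si3 has covered 36% of the way to its product bond order. On average the two forming and breaking bonds stand at 49% of their change in bond order, and the calculation assigns a synchronicity of 0.74 at the transition state. At the transition state, N8-Si3 is further along than O1-Si3. On the position of the saddle point along the path, the blind forecast that the transition state would be central holds: this is a central transition state.

What do the charges do on the two atoms that part? On silicon the calculation pairs Si3 with a charge of 1.15 e at the reactant end of the path with Si3 with a charge of 1.09 e at the transition state. Oxygen shows O1 with a charge of -0.54 e at the reactant end of the path beside O1 with a charge of -0.50 e at the transition state.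

That leaves the energies. The level is ωB97M-V/def2-TZVP//B3LYP-D3(BJ)/def2-SVP in the gas phase and the energies are given in free energy (harmonic, 1 atm), unless something else is named; a barrier is counted from the minimum at the reactant end of the path. How do the two ends of the path compare? The step carries a 1.8 kcal/mol reaction energy in free energy (harmonic, 1 atm) between the minima at the two ends of the path at ωB97M-V/def2-TZVP//B3LYP-D3(BJ)/def2-SVP in the gas phase.

Does a continuum around the molecule move the climb? Going from the gas phase to the SMD (solvation model based on density) continuum model of acetonitrile at B3LYP-D3(BJ)/def2-SVP, in electronic energy, moves the barrier, counted from the reactant at its lowest located minimum, by 0.9 kcal/mol, which counts as about the same. Going from the gas phase to the SMD (solvation model based on density) continuum model of toluene at B3LYP-D3(BJ)/def2-SVP, in electronic energy, moves the barrier, counted from the reactant at its lowest located minimum, by 0.3 kcal/mol, which counts as about the same.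

And how much does the height of the barrier depend on the method? Keeping the structures of the saddle point and of the minima on both sides as B3LYP-D3(BJ)/def2-SVP gave them, the barrier in free energy (harmonic, 1 atm) above the minimum at the reactant end of the path in the gas phase is 6.2 kcal/mol at B3LYP-D3(BJ)/def2-SVP, 7.6 kcal/mol at B3LYP/6-31G(d), 7.5 kcal/mol at B3LYP-D3(BJ)/def2-TZVP, 6.6 kcal/mol at M06-2X/6-31G(d) and 6.7 kcal/mol at ωB97M-V/def2-TZVP. The blind forecast of 27.0 kcal/mol for the barrier in free energy (harmonic, 1 atm) above the minimum at the reactant end of the path at ωB97M-V/def2-TZVP//B3LYP-D3(BJ)/def2-SVP in the gas phase came out 20.3 kcal/mol too high.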